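The drawn reaction, `CC[C:8]#[N+:1][S-:6].CS[CH:9]=[CH2:3]>>CC[C:8]1=[N:1][S:6][C@H:9](SC)[CH2:3]1`, places an ethyl group on C8 of the nitrile sulfide and a methylthio group on C9 of the alkene. The step drawn here, read from left to right, is a 1,3-dipolar cycloaddition of a nitrile sulfide to an alkene. In the nitrile sulfide `CC[C:8]#[N+:1][S-:6]`, C8 is triply bonded to N1, and N1 is singly bonded to the terminal S6. N1 carries the formal positive charge, S6 carries the formal negative charge, and S6 bears no further group. The alkene `[CH2:3]=[CH:9]SC` is a vinyl group bound through C9 to the sulfur of the methylthio group. Its double bond joins C9, which bears one hydrogen and that sulfur, to C3, a methylene end with two hydrogens. The ethyl group and the methylthio group stay in place on their carbons throughout the step. Two bonds form between the partners: C8-C3 joins the nitrile carbon to the methylene end, and S6-C9 joins the terminal sulfur to the substituted alkene carbon. Two bonds within the partners change order: C8-N1 drops to a double bond, and C3-C9 drops to a single bond. No bond breaks, and no atom or group leaves. The product `CC[C:8]1=[N:1][S:6][C@H:9](SC)[CH2:3]1` has a new five-membered ring made up of C8, N1, S6, C9 and C3, and it carries no formal charges. In this ring C8 bears the ethyl group, and C9, which bears hydrogen and the methylthio group, is a new stereocentre, drawn with one defined configuration. On geometries from B3LYP-D3(BJ)/def2-SVP throughout: electronic energies in the gas phase, with barriers from the complex of the two partners. From the separated molecules this step's barrier at M06-2X/def2-TZVP reads 7.6 kcal/mol; they first bind to a complex 7.8 kcal/mol below them, and from that complex the barriers here are counted. This step's barrier is 15.4 kcal/mol at M06-2X/def2-TZVP and 15.1 kcal/mol at ωB97M-V/def2-TZVP: it moves by -0.3 kcal/mol. That move has a median of -0.9 kcal/mol in its class (667 steps computed alike) and runs from -1.5 kcal/mol to -0.3 kcal/mol in eight of ten: this step lies at the upper edge of that span. In eight of ten or more of these steps the class's median, added to the barrier at M06-2X/def2-TZVP, gave the barrier at ωB97M-V/def2-TZVP to within 0.6 kcal/mol: on a next step of the class computed alike allow for that much. For this step the sum is 14.5 kcal/mol and the barrier at ωB97M-V/def2-TZVP 15.1 kcal/mol: 0.6 kcal/mol apart, within the allowance; with nothing added the two barriers lie 0.3 kcal/mol apart; this step is itself among the 667 steps counted.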